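Two molecules meet in this step: `[H]/[N:6]=[CH:7]\N=C` and `C[N:4](C)[CH3:9]`. In the first, C7 is doubly bonded to N6, which carries one hydrogen. On its other side C7 is singly bonded to a second nitrogen, which is itself doubly bonded to a terminal methylene group. In the second molecule, N4 carries three methyl groups, and C9 is one of them.

What has to happen to reach `C=N[CH:7]([NH:6][CH3:9])[N:4](C)C`? N4-C7 forms and C9-N6 forms, while C9-N4 breaks. C7-N6 drops to a single bond. In the product C7 bears a dimethylamino group and a methylamino group, and the outer carbon-nitrogen double bond is drawn as it was. At the transition state the reacting atoms N4, C7, N6 and C9 form a ring of four atoms.

What would one expect from the drawing alone? The forecaster judged the methyl transfer to be the hard part. It reasoned that a methyl group passing between two nitrogens should want donor, carbon and acceptor in a line, and that the four-membered arrangement would deny it this. With no charge on either nitrogen at the outset and no conjugative gain in sight, the forecaster expected a very large barrier. The forecaster pictured the lone pair on N4 attacking C7 before the methyl group had moved, so that positive character on N4 would then push C9 toward N6. Cleavage of the bond from C9 to N4 was expected to trail the attack at carbon. The forecaster thought that the methyl migration would weigh most, so the transition state should lie close to the product. It also guessed that the path would show two recognisable stages over its single saddle, attack and then migration.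

Now to the computed path. As to conventions, barriers are counted from the complex of the two partners; unless something else is named they are given in electronic energy, in the gas phase, at B3LYP-D3(BJ)/def2-SVP; charges are IAO charges and bond orders are Wiberg bond orders in the IAO basis.

Where do the atoms stand at the start of the stretch? The thing to look at is the distance between N4 and C7, set beside the state of the methyl group. 1% into the stretch of the path in which the bonds change, the electronic energy at B3LYP-D3(BJ)/def2-SVP in the gas phase stands at 11.0 kcal/mol above the complex of the two partners; N4-C7 is 2.19 Å long (bond order 0.16), C9-N6 is 2.93 Å long (0.00), C9-N4 is 1.44 Å long (1.01).

The next thing to watch is C9 between its two nitrogens, at the top region of the profile. 75% into that stretch the energy stands at 75.1 kcal/mol; N4-C7 is 1.48 Å long (bond order 0.91), C9-N6 is 2.23 Å long (0.50), C9-N4 is 2.07 Å long (0.39).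

In which sequence do the bonds change? The blind forecast that N4-C7 would change before C9-N4 along the path holds: along the path C9-N4 lags behind N4-C7. For the new bond of the methyl carbon, along the path N4-C7 changes before C9-N6.

Where does the saddle point lie? In the calculation, the transition state lies at 73% of the stretch of the path in which the bonds change. On its position, the blind forecast that the transition state would be late holds: judged by how far the bond changes have come, the transition state is late.

Does the profile break into parts? Concerning its shape, the forecast that the path would run in two stages does not hold: the path has a single stage.

How high is the top? The path's own level yields a barrier of 75.4 kcal/mol in electronic energy above the complex of the two partners at B3LYP-D3(BJ)/def2-SVP in the gas phase. A single-point energy on the same geometries leaves a barrier of 76.4 kcal/mol in electronic energy above the complex of the two partners at ωB97M-V/def2-TZVP//B3LYP-D3(BJ)/def2-SVP in the gas phase. For the height, the blind forecast of 50.0 kcal/mol for the barrier in electronic energy above the complex of the two partners at B3LYP-D3(BJ)/def2-SVP in the gas phase was 25.4 kcal/mol too low.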